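`C[CH2:5]OC(O)(O)[CH:7]=[O:10]` is where the first reaction starts, and `C[c:11]1[nH][c:1](=O)[nH:8][cH:9]1` is where the second reaction starts.

I read the first reaction's starting material as an open chain. At its centre is a carbon that carries two hydroxyl groups, an ethoxy group and an aldehyde group. C5 is the methylene carbon of the ethoxy group. It is bonded to the ether oxygen and to the methyl group, and H5 is one of its two hydrogens. C7 is the aldehyde carbon and O10 is its oxygen. Between C5 and C7 lie the ether oxygen and the central carbon. The bonds to hydrogen are three on the methyl group, two on C5, one on C7 and one on each hydroxyl group.

The product is `C[CH:5]1OC(O)(O)[CH:7]1[OH:10]`. C5-H5 breaks and O10-H5 forms: the hydrogen goes from the methylene carbon to the aldehyde oxygen. C5-C7 forms, and C7-O10 drops to a single bond. The chain has become a ring of four atoms, three carbons and the ether oxygen. New at the end are that ring and a third hydroxyl group, which sits on C7. The aldehyde is gone. The two hydroxyl groups on the central carbon and the methyl group come through untouched.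

The second reaction's starting material is a ring of five atoms, two nitrogens and three carbons. Each nitrogen carries a hydrogen. C1 is the carbonyl carbon between the two nitrogens. N8 is one of those nitrogens, and C9 is the ring carbon next to it, the one with a hydrogen. C11 is the ring carbon that carries the methyl group, and it is bonded to the other nitrogen. The bonds to hydrogen are three on the methyl group, one on C9 and one on each nitrogen.

The product is `[H]/[N:8]=[CH:9]/[C:11]1(C)N[C:1]1=O`. N8-C1 breaks and C1-C11 forms. N8-C9 rises to a double bond and C11-C9 drops to a single bond. The old ring is open and a new one has three atoms: two carbons and the nitrogen that kept both of its ring bonds. The carbonyl group stays and is now part of that ring. Outside it hangs a chain of two atoms, C9 and N8, an imine whose nitrogen still carries its hydrogen. C11 ends with four single bonds: to the methyl group, to the ring nitrogen, to C1 and to C9. Every hydrogen sits at the end on the atom it sat on at the start.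

Side by side, the drawings share several things. In each, one new carbon-carbon bond is made, and one end of it is a carbonyl carbon. In each, the product holds a ring that the starting material did not have. In each, the atoms whose bonds change close a ring of four at the saddle point. The drawings also part in several ways. The first reaction turns a chain into a ring and uses up its carbonyl group. The second reaction trades one ring for another and keeps its carbonyl group. One molecule holds carbon, hydrogen and oxygen alone, and the other has two nitrogens as well. The bond broken runs from carbon to hydrogen in one case and from nitrogen to carbon in the other. Sorting the two by what goes in, what comes out and where the hydrogens are, one or more of the bonds that form or break in the first reaction end at a hydrogen atom, in the second reaction none does; both start from one molecule and end as one.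

Each barrier is counted from the minimum at the reactant end of the path; all stand at ωB97M-V/def2-TZVP on geometries from B3LYP-D3(BJ)/def2-SVP in the gas phase. Zero-point and thermal terms come from a frequency calculation at B3LYP-D3(BJ)/def2-SVP, at 298.15 K. The first reaction's barrier in kcal/mol: electronic energy 80.9; with zero-point energy 77.7; enthalpy 77.1; free energy (harmonic, 1 atm) 79.0; free energy (low modes after Grimme, 1 M) 78.6. From electronic energy to free energy, the second reaction's barrier in kcal/mol reads 85.4 (electronic energy), 81.9 (zero-point energy added), 82.3 (enthalpy), 81.2 (free energy, harmonic, 1 atm), 81.3 (free energy, low modes after Grimme, 1 M). A move of the standard state from 1 atm to 1 M changes neither free-energy barrier: one species goes in and one saddle point comes out in each reaction. The low modes' treatment after Grimme moves the first reaction's barrier by about -0.4 and the second's by about +0.2 kcal/mol in the last step, apart from the standard state.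

For the chain that becomes a ring and the ring that becomes another ring, in electronic energy the second reaction's barrier is the higher by 4.5 kcal/mol, in free energy (low modes after Grimme, 1 M) by 2.7 kcal/mol: the gap has shrunk by 1.8 kcal/mol. Where a hydrogen changes partners in one molecule and all hydrogens stay put in the other, adding zero-point energy moves the first reaction's barrier by -3.2 and the second's by -3.5 kcal/mol: about the same step in both. Counting bonds to hydrogen off the two starting drawings, above 2,500 cm-1 the first reaction has eight modes in the reactant and seven at the saddle point, the second six and six; in both the first count equals the number of bonds to hydrogen atoms. Setting the bonds to hydrogen apart from the rest of each molecule, the modes above 2,500 cm-1 move the first reaction's barrier by -4.9 and the second's by -1.2 kcal/mol: the first reaction's part is the lower by 3.7 kcal/mol; all other modes together move the first's by +1.7 and the second's by -2.3 kcal/mol. Placed among other pairs built the same way, this pair's two zero-point steps are about the same; in 79 of 100 pairs of this kind the zero-point step is the lower where a hydrogen is among the atoms whose bonds form or break. The hydrogen's trip from methylene carbon to aldehyde oxygen has its own family: among the 345 reactions from one molecule, where a hydrogen goes from carbon to oxygen, the zero-point step has a median of -4.1 and its first and last tenth at -5.2 and -2.9 kcal/mol: the first reaction's, -3.2 kcal/mol, lies between these two tenths. For the ring of five that ends as a ring of three with an imine side chain, the second reaction's zero-point step, -3.5 kcal/mol, lies below the first tenth of the 2,894 reactions from one molecule with no hydrogen among the atoms whose bonds form or break, whose changing bonds close a ring of four: median -1.9, first and last tenth -3.3 and -0.8 kcal/mol.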